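Which changes sooner in this step, the bond to the migrating hydrogen or the new bond between carbon and oxygen? The step is drawn as `C[N:5]=[C:3]=[N:2]c1ccccn1.[O:4]=[CH:10][OH:7]>>C/[N:5]=[C:3](/[NH:2]c1ccccn1)[O:4][CH:10]=[O:7]`. As drawn, from left to right, this step is an addition of a carboxylic acid to a carbodiimide over a ring of six, giving the O-acylisourea. Partner A is `C[N:5]=[C:3]=[N:2]c1ccccn1`, which bears N2, C3 and N5, and partner B is `[O:4]=[CH:10][OH:7]`, which bears O4, H7, O7 and C10.

In partner A, C3 is the central carbon of a chain of two double bonds; it stands between N2, which carries the pyridine ring, and N5, which carries the methyl group. In partner B, H7 is bonded to O7, and O4 is the carbonyl oxygen on C10. Comparing the two sides of the drawing, two bonds form and one breaks: N2-H7 and C3-O4 are new, and O7-H7 is lost. N2-C3 drops to a single bond, O4-C10 drops to a single bond, and C10-O7 rises to a double bond.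

Bond orders are Wiberg bond orders in the IAO basis and charges are IAO charges, at B3LYP-D3(BJ)/def2-SVP. Do these changes belong to one event, and how far has each bond come at the saddle point? The path has a single stage. The saddle point, which has a single imaginary frequency of 459i cm-1, shows 1.14 Å for N2-H7 and 2.09 Å for C3-O4 and 1.39 Å for O7-H7 at the transition state. For scale, the optimised minima have O7-H7 at 1.00 Å at the reactant end of the path, N2-H7 at 1.02 Å at the product end of the path and C3-O4 at 1.43 Å.

How do the two new bonds compare at this point? The bond order of N2-H7 at the transition state, 0.58, is larger than that of C3-O4, 0.24. N2-H7 has made 64% of its change in bond order at the transition state, and O7-H7 has made 64% of its change in bond order. For the carbon-oxygen bond, C3-O4 has made 27% of its change in bond order. On average the three forming and breaking bonds stand at 52% of their change in bond order, and the saddle point is central. The sequence along the path answers the opening question: along the path O7-H7 changes before C3-O4, and along the path N2-H7 and O7-H7 change together.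

Which partner gives up electrons on the way to this structure? Partner A has given up 0.24 e of charge at the transition state, and partner B has taken up 0.24 e of charge at the transition state. At the atom that receives the hydrogen, the calculation places -0.35 e on N2 at the reactant end of the path and -0.30 e on N2 at the transition state.

How high is the saddle point? Unless something else is named, barriers are counted from the complex of the two partners and given in electronic energy with zero-point energy, in the gas phase, at ωB97M-V/def2-TZVP//B3LYP-D3(BJ)/def2-SVP. The calculation gives a barrier that comes to 16.1 kcal/mol in electronic energy with zero-point energy above the complex of the two partners at ωB97M-V/def2-TZVP//B3LYP-D3(BJ)/def2-SVP in the gas phase. What does a continuum medium do to this height? The barrier, counted from the complex of the two partners, falls by 1.2 kcal/mol on the way from the gas phase into a conductor-like polarizable continuum model of acetonitrile, at B3LYP-D3(BJ)/def2-SVP, in electronic energy. And where does the step end? The path closes with a reaction energy that comes to 1.0 kcal/mol in electronic energy with zero-point energy between the minima at the two ends of the path at ωB97M-V/def2-TZVP//B3LYP-D3(BJ)/def2-SVP in the gas phase.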